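`C/[CH:10]=[CH:12]\C.N#[C:9][O:6]O>>C[CH:10]([O:6]O)[CH:12](C)[C:9]#N` is the first reaction, and `O1[CH2:3][CH:14]1[OH:11].C[CH:8]=[O:2]>>C[CH:8]([OH:2])[CH2:3]O[CH:14]=[O:11]` is the second reaction. Which stands higher, the barrier for butene taking up a cyano group and a hydroperoxy group across its double bond, or the barrier for a hydroxy-bearing three-membered ring opening onto acetaldehyde to give a formate ester, and by how much does the gap between them change from electronic energy to free energy?

A sceptic takes neither arrow on trust and starts by counting atoms, beginning with the first reaction. Its alkene is butene, a chain of four carbons whose middle pair, C10 and C12, carries the double bond. Each of these two carbons bears one methyl group and one hydrogen. Its partner is a short chain: C9 holds a triple bond to nitrogen and a single bond to O6, and O6 is bonded to a further oxygen that ends in a hydrogen. Now compare the product atom by atom. C12-C9 forms, and the cyano group now stands on C12. C10-O6 forms, and the hydroperoxy group now stands on C10. O6-C9 breaks, and the cyano group parts from the oxygen pair. C12-C10 drops to a single bond. The bonds that change run round the four atoms C10, C12, C9 and O6. The cyano triple bond, the bond between the two oxygens and both methyl groups come through as drawn. What stands at the end is a saturated chain with a cyano group and a hydroperoxy group on neighbouring carbons, and the alkene is gone.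

The second reaction needs the same audit. One partner is a three-membered ring made of an oxygen, C3 and C14. C3 is a methylene carbon. C14 bears one hydrogen and the hydroxy group O11-H11. The other partner is acetaldehyde, with a methyl group on C8 and a double bond from C8 to O2. C3-C8 forms, and the methylene carbon now hangs on the old aldehyde carbon. C14-C3 breaks, and the ring opens. The ring oxygen stays bonded to both C3 and C14, and it now bridges them. O11-H11 breaks and H11-O2 forms: the hydrogen H11 passes from one oxygen to the other. C14-O11 rises to a double bond, and C8-O2 drops to a single bond. Walk round the reacting atoms and the loop closes: C3, C8, O2, H11, O11, C14, six atoms. At the end the three-membered ring is gone. In its place stand a formate ester, with C14 as its carbonyl carbon, and an alcohol at C8, with O2 and H11 as its hydroxy group.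

Lay the drawings side by side. Each has one new carbon-carbon bond. The differences are many: open chains against a ring, a carbon-oxygen bond lost in one drawing and a carbon-carbon bond lost in the other, a nitrile and a hydroperoxide at one end, an ester and an alcohol at the other.

Read against these two drawings, in the second reaction a hydrogen is among the atoms whose bonds form or break, in the first reaction none is; both start from two molecules and end as one; the two are paired because their electronic barriers lie within 5.0 kcal/mol, their heavy atoms within three, they share no molecule and are not of one class.

The hydrogens deserve their own check. Butene holds them on its methyl groups and on C10 and C12, and its partner holds its hydrogen on the oxygen beyond O6. Acetaldehyde holds them on its methyl group and on C8. The three-membered ring holds them on C3 and C14, and H11 sits on O11.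

All barriers here stand at ωB97M-V/def2-TZVP on geometries from B3LYP-D3(BJ)/def2-SVP in the gas phase; each barrier is counted from the separated molecules. Zero-point and thermal terms come from a frequency calculation at B3LYP-D3(BJ)/def2-SVP, at 298.15 K.

The first reaction's barrier in kcal/mol: electronic energy 36.6; with zero-point energy 37.8; enthalpy 36.8; free energy (harmonic, 1 atm) 50.1; free energy (low modes after Grimme, 1 M) 48.5.

For the second reaction, in kcal/mol: 32.1 in electronic energy, 31.9 with zero-point energy, 30.7 as an enthalpy, 44.4 as a free energy (harmonic, 1 atm), 42.6 as a free energy (low modes after Grimme, 1 M).

From 1 atm to 1 M both free-energy barriers fall by 1.9 kcal/mol at 298.15 K (RT ln 24.46): in each reaction two molecules become one saddle point. The low modes' treatment after Grimme moves the first reaction's barrier by +0.3 and the second's by +0.1 kcal/mol in the last step, apart from the standard state.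

The first reaction's barrier is the higher in both: by 4.5 kcal/mol in electronic energy and by 5.9 kcal/mol in free energy (low modes after Grimme, 1 M), a gap wider by 1.4 kcal/mol. Step by step, the first reaction's barrier less the second's changes by +1.4 with zero-point energy, by +0.2 on the way to enthalpy, by -0.4 on the way to free energy and by +0.2 kcal/mol in the last step; a plus raises the first reaction's barrier against the second's. The largest of the four parts is that of zero-point energy; that step leads in 57 of every 100 pairs of this kind (a hydrogen at the changing bonds in one reaction alone; both from two molecules to one) chosen as this one is, computed alike, in which one step leads at all. Adding zero-point energy moves the second reaction's barrier by -0.2 and the first reaction's by +1.2 kcal/mol: the second reaction's step is the lower.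

In the second reaction as drawn, O11-H11 sits on the three-membered ring, in the hydroxy group that C14 carries. Counted off the drawings, the first reaction has nine bonds to hydrogen at its start and the second eight. The first reaction has nine modes above 2,500 cm-1 in the two separate molecules and nine at the saddle point; the second has eight and seven; in both the first count equals the number of bonds to hydrogen atoms; O11-H11, the one bond to hydrogen that breaks in the second reaction, stands beside one such mode that is missing at its saddle point; the first reaction has no bond to hydrogen that breaks and keeps every such mode.

Of the two zero-point steps the modes above 2,500 cm-1 give +0.2 in the first reaction and -5.2 kcal/mol in the second, the lower in the second reaction; all other modes together give +1.0 in the first and +5.0 kcal/mol in the second. What the modes above 2,500 cm-1 take in the second reaction, all other modes together about give back. As in 67 of 100 pairs of this kind, the reaction with a hydrogen among the atoms whose bonds form or break has the lower zero-point step; this share is counted over all pairs of the kind, and asks only which zero-point step is the lower.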